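At the reactant end of the path the bonds are those on the left of the drawn step: `C/[N+:7]([CH2-:4])=[CH:3]/C.CS[C:8]#[C:6]C>>CS[C:8]1=[C:6](C)[CH2:4][N:7](C)[C@@H:3]1C`. The step drawn here, read from left to right, is a 1,3-dipolar cycloaddition of an azomethine ylide to an alkyne.

In the ylide `[CH2-:4]/[N+:7](C)=[CH:3]\C`, N7 carries a methyl group and a formal positive charge. It is double-bonded to C3, which bears a methyl group and a hydrogen, and single-bonded to C4, a methylene end with a formal negative charge. In the alkyne `C[C:6]#[C:8]SC`, C8 bears a methylthio group and C6 a methyl group. The product `CSC1=C(C)CN(C)[C@@H]1C` holds a five-membered ring that contains the nitrogen.

The three atoms C3, N7 and C4 of the ylide and the two atoms C6 and C8 of the alkyne make up that ring. C3 and C4 are the two ends of the ylide unit, and each takes up one alkyne carbon: C3 goes to C8, the carbon that bears sulfur, and C4 goes to C6, the carbon that bears the methyl group. Two bonds form, C3-C8 and C4-C6. C3-N7 drops to a single bond. The triple bond C8-C6 of the alkyne stands as a double bond in the ring. In the product, neither N7 nor C4 carries a formal charge, and C3 is bonded to N7, C8, a methyl group and a hydrogen.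

The drawing leaves open the place of the transition state, its height and the progress of the two new bonds there. Unless something else is named, barriers are counted from the complex of the two partners and given in electronic energy, in the gas phase, at B3LYP-D3(BJ)/def2-SVP. For the changing bonds, the bond orders are of Wiberg's kind, in the IAO basis and the charges are IAO charges.

Where does the transition state lie? The transition state comes at 26% of the stretch of the path in which the bonds change. How high does it stand? The calculation arrives at a barrier that comes to 4.4 kcal/mol in electronic energy above the complex of the two partners at B3LYP-D3(BJ)/def2-SVP in the gas phase, and beside it stands a barrier that comes to 5.4 kcal/mol in electronic energy above the complex of the two partners at ωB97M-V/def2-TZVP//B3LYP-D3(BJ)/def2-SVP in the gas phase. How far have the two forming bonds come at the transition state? Early or late is judged here by the bond orders: on average the two forming bonds have come 19% of their way at the transition state (early under 40%, late over 60%), which makes it early; the place on the way, in per cent of the stretch, is a second measure. The path has a single stage.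

The next atoms to look at are the pair C3 and C8 and the pair C4 and C6. The point at 49% of the stretch of the path in which the bonds change has an electronic energy at B3LYP-D3(BJ)/def2-SVP in the gas phase of 2.1 kcal/mol below the complex of the two partners, with 2.31 Å for C3-C8 (bond order 0.42), 2.08 Å for C4-C6 (0.56). C3-C8 and C4-C6 remain the bonds to read. The point at 98% of that stretch has an energy of -54.5 kcal/mol, with 1.63 Å for C3-C8 (bond order 0.92), 1.55 Å for C4-C6 (0.97).

From the point at 98% of that stretch the energy has 21.5 kcal/mol yet to fall to the minimum at the product end of the path. For the whole step the calculation finds a reaction energy that comes to -76.0 kcal/mol in electronic energy between the minima at the two ends of the path at B3LYP-D3(BJ)/def2-SVP in the gas phase.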